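`O=C(C(F)(F)F)[C:6]#[N+:2][S-:3].FC(F)(F)/[N:9]=[CH:5]/c1ccccc1`

Study notes, one step. Groups on the reacting atoms, as drawn: C6 bears a carbonyl carbon whose other substituent is a trifluoromethyl group, C5 bears one hydrogen and a phenyl ring, and N9 bears a trifluoromethyl group. The step with its labels: `O=C(C(F)(F)F)[C:6]#[N+:2][S-:3].FC(F)(F)/[N:9]=[CH:5]/c1ccccc1>>O=C(C(F)(F)F)[C:6]1=[N:2][S:3][N:9](C(F)(F)F)[C@@H:5]1c1ccccc1`. As drawn, from left to right, this step is a 1,3-dipolar cycloaddition of a nitrile sulfide to an imine. This way round is one of two ways in which these two partners could add; calculation alone does not settle which way such partners take in an experiment.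

Left side, the nitrile sulfide `O=C([C:6]#[N+:2][S-:3])C(F)(F)F`: an open chain of C6, N2 and S3, with C6 triple-bonded to N2 and N2 singly bonded to S3. N2 has a formal plus charge, and S3, the end of the chain, has a formal minus charge. Also on the left, the imine `FC(F)(F)/[N:9]=[CH:5]/c1ccccc1`: C5 is double-bonded to N9, and this is the only multiple bond outside the phenyl ring.

The right side is one molecule, `O=C([C:6]1=[N:2][S:3][N:9](C(F)(F)F)[C@@H:5]1c1ccccc1)C(F)(F)F`, with a five-membered ring made of two carbons, two nitrogens and one sulfur. C6-C5 is a new bond, joining the carbon end of the chain to the imine carbon. S3-N9 is a new bond, joining the sulfur end of the chain to the imine nitrogen. C5-N9 drops to a single bond. C6-N2, triple on the left, is drawn double on the right, and the formal charges on N2 and S3 are gone. S3 now has two neighbours, N2 and N9. N9 has three single bonds, to C5, S3 and the carbon of its trifluoromethyl group. C5 is drawn as a stereocentre in the product, with its hydrogen, its phenyl ring, N9 and C6 around it.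

The energies are electronic, in the gas phase; one set of geometries, optimised at B3LYP-D3(BJ)/def2-SVP, serves both levels; each reaction energy is taken between the separate, relaxed molecules of the two sides. At M06-2X/def2-TZVP this step's reaction energy is -34.4 kcal/mol; at ωB97M-V/def2-TZVP it is -40.4 kcal/mol; the shift is -6.0 kcal/mol. Within the class, over 71 counted steps, the shift has a median of -4.5 kcal/mol, eight of ten from -5.2 kcal/mol to -3.7 kcal/mol; this step, not one of those counted, lies under that span. For a further step in this class, take 4.5 kcal/mol off the value at M06-2X/def2-TZVP, and the result estimates that step's reaction energy at ωB97M-V/def2-TZVP, with a margin of 0.8 kcal/mol, that span's farthest reach from its median; the margin is on the shift between the two levels alone, not on how accurate either level is. Worked on this step, -34.4 kcal/mol less 4.5 kcal/mol makes -38.9 kcal/mol, where ωB97M-V/def2-TZVP gives -40.4 kcal/mol; the difference, 1.5 kcal/mol, is outside the margin; without the median shift the two values lie 6.0 kcal/mol apart.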